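Look at the two reactants side by side before you think about any energy. The methyl member is `C[C:5](C)(C)[C:9](=O)[O:8][CH:6]=O` and the hydroxy member is `C[C:5](C)(O)[C:9](=O)[O:8][CH:6]=O`. In both, C5 is a carbon with four substituents, bonded to the carboxyl carbon C9. C9 is bonded through O8 to the formyl carbon C6. Where does the varied group sit? Directly on C5, an atom that gives up one bond and receives another. Two methyl groups stay on C5 in both members, and only the third group differs.

Which bonds must change? Set `C[C:5](C)(C)[C:9](=O)[O:8][CH:6]=O>>C[C:5](C)(C)[CH:6]=O.O=[C:9]=[O:8]` beside the reactant and you can read it off. C5-C9 breaks, C6-O8 breaks, and C5-C6 forms. C5 is then bonded to the formyl carbon in an aldehyde, and C9 and O8 belong to carbon dioxide. At the transition state the reacting atoms form a ring of four atoms.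

What would you expect from the drawings alone? The forecaster pictured C5 as bridged between two carbons at the saddle point. It reasoned that C6 would become poor in electrons and that C5 would then take on partial positive character. The forecaster argued that a lone pair on the hydroxy oxygen could feed that carbon, and it thought the hydroxyl hydrogen could also hold on to an oxygen of the departing fragment. The forecaster judged that a methyl group would donate only weakly, and it expected the inductive pull of the hydroxy oxygen to count for little against the donation. The forecaster therefore expected the hydroxy member to have the lower barrier.

A word on conventions: what follows is electronic energy at B3LYP-D3/TZVP in the gas phase wherever nothing else is named, with each barrier counted from the reactant as the data set optimised it on its own. The energies are the RGD1 data set's own, at B3LYP-D3/TZVP; the set assigned each saddle point to its reaction with a trained classifier and reports no path followed from any of them at a DFT level; bond orders and charges are ours, at B3LYP-D3(BJ)/def2-SVP on the data set's geometries. On which barrier stands where: the blind forecast that the hydroxy member would have the lower barrier holds: the barrier in electronic energy at B3LYP-D3/TZVP in the gas phase (above the reactant as the data set optimised it on its own) for the methyl member, 75.9 kcal/mol, is higher than that for the hydroxy member, 70.5 kcal/mol. Now the size of the gap. The blind forecast of 5.0 kcal/mol for the gap by which the hydroxy member would lie below the other, both barriers taken in electronic energy at B3LYP-D3/TZVP in the gas phase (above the reactant as the data set optimised it on its own), came out 0.4 kcal/mol too small, which counts as a hit. Stated from one member to the other, the barrier in electronic energy at B3LYP-D3/TZVP in the gas phase (above the reactant as the data set optimised it on its own) of the hydroxy member lies 5.4 kcal/mol below that of the methyl member.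

Now the two transition states, and you need to know that the bond orders are of Wiberg's kind, in the IAO basis, at B3LYP-D3(BJ)/def2-SVP on the data set's geometries. The bond from C5 to the departing fragment is the one to ask about next. How far has it come? The share of its change in bond order that C5-C9 has made at the transition state of the methyl member, 64%, is smaller than that at the transition state of the hydroxy member, 72%. Next the bond that C5 receives: at the transition state of the hydroxy member, C5-C9 is further along than C5-C6. For the bond between C6 and O8, at the transition state of the methyl member, C6-O8 is further along than C5-C6, and at the transition state of the hydroxy member, C5-C6 is less advanced than C6-O8. What about the remaining measures? The two members are about the same in the mean share of their change in bond order that the three forming and breaking bonds have made, the share of its change in bond order that C5-C6 has made, the share of its change in bond order that C6-O8 has made and the synchronicity, all at the transition state. As for position, the transition state is central in both members. Finally, the two product sides: the reaction energy in electronic energy at B3LYP-D3/TZVP in the gas phase (between the molecules of the two sides, each as the data set optimised it on its own) for the hydroxy member, -15.1 kcal/mol, is lower than that for the methyl member, -9.9 kcal/mol.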